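`O=c1o[cH:6][cH:9][cH:7][cH:4]1.FC(F)(F)[CH:1]=[CH2:3]`

Look for the bonds to be made and broken at C1, C3, C4 and C6 in the reaction as drawn: `O=c1o[cH:6][cH:9][cH:7][cH:4]1.FC(F)(F)[CH:1]=[CH2:3]>>O=C1O[C@@H:6]2[CH:9]=[CH:7][C@H:4]1[C@@H:1](C(F)(F)F)[CH2:3]2`. As drawn, from left to right, this step is a Diels-Alder reaction of a 2-pyrone with an alkene. What stands on the left? You have the pyrone `O=c1[cH:4][cH:7][cH:9][cH:6]o1`, a six-membered ring whose four ring carbons outside the carbonyl group run C6, C9, C7, C4. Its partner is the alkene `[CH2:3]=[CH:1]C(F)(F)F`, with C1 and C3 as the two carbons of its double bond. What sits at the reacting atoms? C1 bears the trifluoromethyl group, and C3 is a methylene end. In the pyrone, C4 is the ring carbon next to the carbonyl carbon, and C6 is the ring carbon next to the ring oxygen. And on the right? You have one molecule, `O=C1O[C@@H:6]2[CH:9]=[CH:7][C@H:4]1[C@@H:1](C(F)(F)F)[CH2:3]2`. Which bonds are new? C4-C1 forms, and C6-C3 forms. A new six-membered ring closes through C1, C3, C6, C9, C7 and C4. Which bonds are gone? No pair of atoms loses its bond altogether; what goes is double-bond character. C1-C3 drops to a single bond. C4-C7 drops to a single bond. C9-C6 drops to a single bond. C7-C9 rises to a double bond. C4 and C6 are now bridgeheads, linked by three bridges of two atoms each: the ester link, C7-C9 and C1-C3. The product is drawn with a defined configuration at C1, C4 and C6. Throughout this class two molecules become one; the two reaction energies told here are taken between the separate, relaxed molecules of the two sides, as the product side's energy less the reactant side's; a single level serves throughout, B3LYP-D3(BJ)/def2-SVP in the gas phase, for geometries and harmonic frequencies too; free energies are for ideal gases at 298.15 K, each species at 1 atm. This step's reaction energy is -29.2 kcal/mol in electronic energy and -10.4 kcal/mol in free energy: a correction of +18.8 kcal/mol. The entropy term alone comes to +15.2 kcal/mol: the product is one molecule where two moved and turned freely, and that motion is now vibration; zero-point energy and thermal enthalpy make up the other +3.6 kcal/mol of the correction. For the 22,021 computed steps of whatever class in which two molecules become one, the largest with 28 non-hydrogen atoms, the middle one of the corrections is +18.1 kcal/mol; four in five stay between +16.1 kcal/mol and +19.7 kcal/mol; for a step whose class is not counted, that gives: electronic reaction energy plus 18.1 kcal/mol, margin 2.0 kcal/mol. The margin is too narrow for some kinds of joining, though, whose correction is only about 15 kcal/mol. Narrowed to this class (317 counted steps) the median correction is +18.8 kcal/mol and four in five fall between +18.1 kcal/mol and +19.5 kcal/mol; this step's own correction lies inside that range. The finer rule puts the reaction energy in free energy of a further step of the class at its electronic reaction energy plus 18.8 kcal/mol, margin 0.7 kcal/mol (how far that range reaches from its median); both margins are on the correction between the two kinds of energy, neither on the level's own error. For this step the count of molecules alone leads to -11.1 kcal/mol, the calculation to -10.4 kcal/mol: a gap of 0.7 kcal/mol, inside the count's margin of 2.0 kcal/mol. The class's rule on this step: -29.2 kcal/mol plus 18.8 kcal/mol gives -10.4 kcal/mol, which is the computed value to the tenth; the nearer estimate is the class's.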